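A: The forecaster had the drawn step in front of it: `C[C@@:6]1(C2OCCO2)[CH:7]=[CH:2][C:9]1=O>>C/[C:6](C1OCCO1)=[CH:7]/[CH:2]=[C:9]=O`. It also knew the level, the medium and what was asked. It had no number of the calculation.

B: Then the drawing is all it had to reason from. What does the drawing hold?

A: A four-membered ring of C6, C7, C2 and C9. C9 bears the carbonyl oxygen, and C7 and C2 share the ring double bond. C6 carries a methyl group and a dioxolane ring, joined through the carbon between the two oxygens.

B: And on the right-hand side?

A: C9-C6 breaks, and the four-membered ring is gone. C7-C6 rises to a double bond, C2-C7 drops to a single bond, and C9-C2 rises to a double bond. C9 ends up as the central carbon of a ketene, and C6 keeps its methyl group and its dioxolane ring.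

A: The step drawn here, read from left to right, is an electrocyclic ring opening of a cyclobutenone to a vinylketene.

B: What did the forecaster make of the substituents?

A: The forecaster reasoned that a fully substituted C6 would ease the opening. It thought the acetal oxygens could help with the partial radical or cationic character developing at C6, which is probably mistaken, since a saturated carbon separates them from C6 and their inductive pull would destabilise a positive charge there. It expected the carbonyl at C9 to speed the break as well. The forecaster concluded that the barrier should lie below that of the unsubstituted ring.

B: And the saddle point?

A: The forecaster pictured C9-C6 stretched there, with the rotation of the ring ends only partly complete. It expected a stretch typical of a four-membered ring breaking a carbon-carbon single bond. It concluded that such a transition state would stand central, neither early nor late.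

B: Now the calculation. How high is the climb?

A: Barriers are counted from the reactant at its lowest located minimum; unless something else is named they are given in free energy (low modes after Grimme, 1 atm), in the gas phase, at ωB97M-V/def2-TZVP//B3LYP-D3(BJ)/def2-SVP. For this opening the calculation gives a 29.4 kcal/mol barrier in free energy (low modes after Grimme, 1 atm) above the reactant at its lowest located minimum at ωB97M-V/def2-TZVP//B3LYP-D3(BJ)/def2-SVP in the gas phase. The blind forecast of 25.0 kcal/mol for the barrier in free energy (low modes after Grimme, 1 atm) above the reactant at its lowest located minimum at ωB97M-V/def2-TZVP//B3LYP-D3(BJ)/def2-SVP in the gas phase was 4.4 kcal/mol too low.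

B: What lies past the barrier?

A: Past it comes a -1.6 kcal/mol reaction energy in free energy (low modes after Grimme, 1 atm) between the separate, relaxed molecules of the two sides at ωB97M-V/def2-TZVP//B3LYP-D3(BJ)/def2-SVP in the gas phase. The path runs in one stage.

B: What happens to the breaking bond on the way?

A: The computed path opens with C9-C6 measuring 1.58 Å at the reactant end of the path and arrives at C9-C6 measuring 2.17 Å at the transition state. The forecast of 2.15 Å for C9-C6 was 0.02 Å too short, which counts as a hit.

B: How do the ring bonds compare at that point?

A: Charges are IAO charges and bond orders are Wiberg bond orders in the IAO basis, at B3LYP-D3(BJ)/def2-SVP. The optimised saddle point has C9-C6 with a bond order of 0.37 at the transition state, and C9-C6 stands at 63% of its change in bond order. Beside it stand C9-C2 with a bond order of 1.35, C7-C6 with a bond order of 1.34 and C2-C7 with a bond order of 1.42. The blind forecast that the transition state would be central does not hold: the transition state is late.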